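The forecaster had nothing but a drawing to go on: `CC(C)O[c:1]1[n:8][n:2][cH:3][n:4][n:11]1.CO[C:10]#[CH:9]>>CO[C:10]1=[CH:9][C@H:3]2[N:2]=[N:8][C@:1]1(OC(C)C)[N:11]=[N:4]2`. Its first thought was that the ring should take up electrons and the alkyne should give them.

As drawn, from left to right, this step is a Diels-Alder reaction of an azine with an alkyne.

Partner A is `CC(C)O[c:1]1[n:8][n:2][cH:3][n:4][n:11]1`, which bears C1, N2, C3, N4, N8 and N11, and partner B is `[CH:9]#[C:10]OC`, which bears C9 and C10.

Going round the ring of partner A, the atoms run C1, N8, N2, C3, N4, N11, which puts C1 and C3 across from each other. C1 bears the isopropoxy group and C3 bears a hydrogen. In partner B the methoxy group stands on C10, and C9 is the end carbon with its hydrogen. Two new bonds form, C1-C10 and C3-C9. The product is drawn as a cage with three two-atom bridges between C1 and C3: N8 and N2, N11 and N4, C10 and C9.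

The forecaster reasoned that the oxygen on C1 would feed electrons into the ring and make C1 the weaker electrophile. C3, with its hydrogen alone, should be the hungrier ring carbon. The methoxy oxygen was expected to push density onto C9, which would make C9 the nucleophilic end of the alkyne. The forecaster concluded that C9 should pair with C3. That pairing should leave C3-C9 well advanced and C1-C10 still long, and the forecaster guessed a figure for each. The forecaster argued that the step should be strongly exothermic, with a single bond built first. It concluded that the transition state should come early on the path.

The forecaster reasoned from three effects on the barrier. The oxygen on the ring should slow the reaction. An alkyne should be a stiffer partner, which should push the barrier up. The methoxy group on the alkyne should help by raising its donor orbital. The forecaster concluded that the balance of these should settle the barrier, and it guessed a figure.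

Now to the calculation, where the step crosses a saddle point with a single imaginary frequency of 492i cm-1. Along the path the bonds change in one stage.

The optimised saddle point has C3-C9 at 1.95 Å at the transition state.

The forecast of 2.15 Å for C3-C9 turned out 0.20 Å too long.

The second new bond stands with C1-C10 at 2.43 Å.

The forecast of 2.65 Å for C1-C10 turned out 0.22 Å too long.

For scale, the two new bonds finish with C3-C9 at 1.49 Å at the product end of the path and C1-C10 at 1.51 Å.

Lengths are one measure, and bond orders are another. The charges are IAO charges and the bond orders are of Wiberg's kind, in the IAO basis, at B3LYP-D3(BJ)/def2-SVP. The saddle point carries a C3-C9 bond order of 0.46 at the transition state and a C1-C10 bond order of 0.18. C3-C9 has covered 44% of the way to its product bond order, and C1-C10 has covered 18% of the way to its product bond order. On average the two forming bonds stand at 31% of their change in bond order, and the structure comes with a synchronicity of 0.59 at the transition state.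

The blind forecast that the transition state would be early holds: the transition state is early.

Along the path C3-C9 changes before C1-C10, and of the stretching of the two forming bonds in the imaginary mode, C3-C9 makes up 68%.

The old framework has its own numbers at the saddle point. The nitrogen-nitrogen links of the ring carry an N8-N2 bond order of 1.55 at the transition state and an N11-N4 bond order of 1.58. Two of the ring's carbon-nitrogen links carry a C1-N8 bond order of 1.25 and an N2-C3 bond order of 1.20. The alkyne link of partner B carries a C10-C9 bond order of 2.32. As for electrons, partner B has given up 0.16 e of charge at the transition state, and partner A has taken up 0.16 e of charge at the transition state.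

Energies come next, and what follows is electronic energy at PBE0-D3(BJ)/def2-SVP on geometries from B3LYP-D3(BJ)/def2-SVP in the gas phase, with each barrier counted from the separated molecules, wherever nothing else is named. The whole step comes with a reaction energy of -49.8 kcal/mol at PBE0-D3(BJ)/def2-SVP//B3LYP-D3(BJ)/def2-SVP in the gas phase, in electronic energy, between the separate, relaxed molecules of the two sides.

What does it cost to bend the two molecules into shape at the saddle point? The electronic distortion energy of partner B at B3LYP-D3(BJ)/def2-SVP in the gas phase, 10.6 kcal/mol, is smaller than that of partner A, 19.8 kcal/mol. The 19.8 kcal/mol of electronic energy to distort partner A, the 10.6 kcal/mol of electronic energy to distort partner B and the electronic interaction energy of -18.8 kcal/mol between them add up to the barrier of 11.6 kcal/mol in electronic energy above the separated molecules at B3LYP-D3(BJ)/def2-SVP in the gas phase.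

Now the height of the climb itself. Level after level on the same structures (the saddle point and the minima on both sides, from B3LYP-D3(BJ)/def2-SVP), the barrier in electronic energy above the separated molecules in the gas phase reads 11.6 kcal/mol at B3LYP-D3(BJ)/def2-SVP, 15.9 kcal/mol at B3LYP-D3(BJ)/def2-TZVP, 12.6 kcal/mol at M06-2X/6-31G(d), 15.5 kcal/mol at ωB97X-D/def2-SVP and 8.7 kcal/mol at PBE0-D3(BJ)/def2-SVP.

The blind forecast of 14.0 kcal/mol for the barrier in electronic energy above the separated molecules at PBE0-D3(BJ)/def2-SVP//B3LYP-D3(BJ)/def2-SVP in the gas phase turned out 5.3 kcal/mol too high. With the geometries unchanged, a better level, ωB97M-V/def2-TZVP, gives this step a barrier of 17.6 kcal/mol and a reaction energy of -42.4 kcal/mol.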